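`C[C:5](=[CH:2][CH-:4][N+:3](c1ccc([N+](=O)[O-])cc1)=[CH2:8])[CH3:7]>>C[C:5](/[CH:2]=[CH:4]\[N:3](c1ccc([N+](=O)[O-])cc1)[CH3:8])=[CH2:7]`

`C[C:5](=[CH:2][CH-:4][N+:3](c1cccc([N+](=O)[O-])c1)=[CH2:8])[CH3:7]>>C[C:5](/[CH:2]=[CH:4]\[N:3](c1cccc([N+](=O)[O-])c1)[CH3:8])=[CH2:7]`

The pair shown is made of two reactions of a single class: each time, from left to right as drawn, a [1,6] shift of hydrogen from a methyl group, cis to the dipole on the far carbon of the vinyl group, to the methylene end of a vinyl azomethine ylide, giving an N-methyl-1-aminodiene.

One change between the two: the nitro group on the ring at N3 stands para to N3 in the 4-nitrophenyl member and meta to N3 in the 3-nitrophenyl member. Everything else in these notes goes for both. Left-hand side: the ylide. N3 carries a formal plus charge, the nitrophenyl ring and a double bond to the methylene carbon C8. C4, next to N3, carries a formal minus charge and is singly bonded to C2. C2 is doubly bonded to C5, and C5 bears two methyl groups, one of them C7, which holds H7. Right-hand side: a neutral diene, with C8 now a methyl group on N3 and C7 a methylene end on C5. H7-C8 forms and H7-C7 breaks. C7-C5 rises to a double bond, and so does C2-C4. C5-C2 drops to a single bond, and so does N3-C8. The formal charges on N3 and C4 are gone. The nitro group is on none of the atoms whose bonds change and next to none of them: on both sides it sits further off, on the ring, and the ring is bonded to N3.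

Gas phase and electronic energy are common to the four reaction energies; the four numbers rest on the structures optimised at B3LYP-D3(BJ)/def2-SVP; which member has the lower, that is the more negative, reaction energy is said only for differences above 1.0 kcal/mol; either member's reaction energy is a difference between the reactant and the product, each at its lowest located minimum: right-hand side less left-hand side.

Taken at M06-2X/def2-TZVP, the reaction energy is -32.1 kcal/mol in the 4-nitrophenyl member's case and -30.8 kcal/mol in the 3-nitrophenyl member's; the difference comes to 1.3 kcal/mol, and the lower value belongs to the 4-nitrophenyl member.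

At ωB97M-V/def2-TZVP the reaction energy of the 4-nitrophenyl member is -33.2 kcal/mol and that of the 3-nitrophenyl member -32.0 kcal/mol: the 4-nitrophenyl member is lower in reaction energy by 1.2 kcal/mol.

Subtracting the 4-nitrophenyl member's reaction energy from the 3-nitrophenyl member's gives the energy of a formal exchange: the 3-nitrophenyl member's reaction forwards, the 4-nitrophenyl member's backwards.

Between M06-2X/def2-TZVP and ωB97M-V/def2-TZVP the shifts in reaction energy are -1.1 kcal/mol for the 4-nitrophenyl member, -1.2 kcal/mol for the 3-nitrophenyl member; the difference reads +1.3 kcal/mol at M06-2X/def2-TZVP and +1.2 kcal/mol at ωB97M-V/def2-TZVP and so changes by 0.1 kcal/mol.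

Within the class (58 counted pairs from 63 reactions), a pair's difference changes by a median of 0.5 kcal/mol, against 1.4 kcal/mol for a reaction energy alone, both as sizes; in eight pairs out of ten the change is 1.1 kcal/mol or less; a lower member can be named at M06-2X/def2-TZVP in 51 pairs: at ωB97M-V/def2-TZVP the same member is lower in 49, the other in none, and the call is too close in 2; the pairs counted for the class include this pair.

For a pair of the class that was not counted, take the difference as it stands at M06-2X/def2-TZVP and use that value at ωB97M-V/def2-TZVP: eight pairs out of ten stay within 1.1 kcal/mol; the ranking is kept in 49 of 51 ranked pairs; for a single reaction energy the median shift is 1.4 kcal/mol: at least twice a difference's 0.5 kcal/mol; agreement between the two settings is counted; the accuracy of either level is a separate matter.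

Held against that rule, this pair's difference changes by 0.1 kcal/mol, within the rule's 1.1 kcal/mol; and the 4-nitrophenyl member keeps the lower reaction energy from M06-2X/def2-TZVP to ωB97M-V/def2-TZVP.

How often such an estimate holds was counted on some computed cases of the class; for further cases it may hold less often.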